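The forecaster could see the two drawn molecules, the bonds that change, the method and the medium; it could see no energy, no length and no bond order. The structures themselves say a good deal. Partner A is `[O-:7][N+:1]#[C:4]Br`, which bears N1, C4 and O7, and partner B is `[CH2:2]=[C:8](COC)C(=O)OC`, which bears C2 and C8. Partner A is a linear chain of three atoms, oxygen, nitrogen and carbon, with a formal negative charge on O7, a formal positive charge on N1 and a bromine atom on C4. Partner B is an alkene whose inner carbon, C8, carries a methyl ester group and a methoxymethyl group, while C2 is an unsubstituted methylene end. The whole change is written as `Br[C:4]#[N+:1][O-:7].COC[C:8](C(=O)OC)=[CH2:2]>>COC[C@:8]1(C(=O)OC)[C:4](Br)=[N:1][O:7][CH2:2]1`. In the product `COC[C@@:8]1(C(=O)OC)[CH2:2][O:7][N:1]=[C:4]1Br` a ring of five atoms is drawn, and C8 has four carbon neighbours there. Two bonds form: C4-C8 is a new bond, and O7-C2 is a new bond. As drawn, C4-N1 drops to a double bond and C8-C2 drops to a single bond. No bond is marked as breaking.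

From these structures the forecaster reasoned that both new bonds would close within a single ring of the five reacting atoms. It reasoned that C8 already bears two substituents, so the carbon-carbon contact should be the longer of the two partial bonds. The forecaster thought that the methylene end is open to approach, so the oxygen-carbon contact should be the shorter one. Both distances were expected to lie beyond covalent lengths, and the forecaster concluded that the transition state would be early. For the energy, the forecaster argued that the enthalpic part of the barrier should be small for an addition of this type. It reasoned that joining two free molecules into one would cost translational and rotational freedom, and that this cost should make up a considerable share of the free-energy barrier.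

The geometry of the saddle point comes next. There the reacting atoms form a ring of five atoms, with the ester carbonyl group and the C8-C2 double bond in the s-trans arrangement. For the carbon-carbon contact the optimised structure has C4-C8 at 2.31 Å at the transition state, and the same bond ends as C4-C8 at 1.52 Å at the product end of the path. The blind forecast of 2.30 Å for C4-C8 at the transition state is 0.01 Å shorter than the calculated value and counts as a hit. The second contact appears as O7-C2 at 2.24 Å, against O7-C2 at 1.45 Å at the product end of the path. On this length, the blind forecast of 2.20 Å for O7-C2 at the transition state is 0.04 Å shorter than the calculated value and counts as a hit.

How far have the bonds come at these distances? As a convention for what follows, the bond orders are of Wiberg's kind, in the IAO basis and the charges are IAO charges, at B3LYP-D3(BJ)/def2-SVP. By this measure C4-C8 has made 24% of its change in bond order at the transition state, and O7-C2 has made 27% of its change in bond order. The comparison of the two is direct: the bond order of C4-C8 at the transition state, 0.23, and that of O7-C2, 0.25, are about the same. The calculation also finds a synchronicity of 0.94 at the transition state, and the path runs in one stage. Within the two partners the old multiple bonds are described by C4-N1 with a bond order of 2.08 at the transition state and C8-C2 with a bond order of 1.59. The flow of charge between the molecules is given by a net charge of -0.01 e on partner A at the transition state and a net charge of 0.01 e on partner B at the transition state. As to where the saddle point lies along the path, the blind forecast that the transition state would be early holds: this is an early transition state.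

The remaining question is the height of the saddle point. For all energies, the level is M06-2X/def2-TZVP//B3LYP-D3(BJ)/def2-SVP in the gas phase and the energies are given in free energy (low modes after Grimme, 1 M), unless something else is named; a barrier is counted from the separated molecules. The electronic part can be split into what each molecule pays to reach its shape at the saddle point and what the two get back from each other. In that analysis the 15.4 kcal/mol of electronic energy to distort partner A, the 4.8 kcal/mol of electronic energy to distort partner B and the electronic interaction energy of -16.2 kcal/mol between them add up to the barrier of 4.0 kcal/mol in electronic energy above the separated molecules at B3LYP-D3(BJ)/def2-SVP in the gas phase. Between the two costs, the electronic distortion energy of partner B at B3LYP-D3(BJ)/def2-SVP in the gas phase, 4.8 kcal/mol, is smaller than that of partner A, 15.4 kcal/mol. The ring closure as a whole has a reaction energy in free energy (low modes after Grimme, 1 M) between the separate, relaxed molecules of the two sides at M06-2X/def2-TZVP//B3LYP-D3(BJ)/def2-SVP in the gas phase that comes to -35.0 kcal/mol. The climb to the saddle point comes out as a barrier of 24.2 kcal/mol in free energy (low modes after Grimme, 1 M) above the separated molecules at M06-2X/def2-TZVP//B3LYP-D3(BJ)/def2-SVP in the gas phase. The blind forecast of 22.0 kcal/mol for the barrier in free energy (low modes after Grimme, 1 M) above the separated molecules at M06-2X/def2-TZVP//B3LYP-D3(BJ)/def2-SVP in the gas phase lies 2.2 kcal/mol under the calculated value.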